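Look first at what sits on the reacting atoms of `CCO/[CH:6]=[CH:8]/[CH2:7][O:1][C:2](C)=[CH2:3]`. O1 links the methylene C7 to C2, and C2 bears a methyl group and the terminal methylene C3. At the other end, C6 bears an ethoxy group and is joined to C7 through C8. What has to happen to reach `CCO[C@H:6]([CH2:3][C:2](C)=[O:1])[CH:8]=[CH2:7]`? C3-C6 forms and O1-C7 breaks. C2-O1 rises to a double bond and C7-C8 rises to a double bond. C3-C2 drops to a single bond and C8-C6 drops to a single bond. At the transition state the reacting atoms form a ring of six atoms, in a boat shape.

What would you say from the structures alone? The forecaster reasoned that trading a carbon-carbon double bond for a carbonyl group should release energy, and it reasoned that the methyl group on C2 should stabilise the ketone further. Against that, the forecaster argued that the product should give up the conjugation between the ethoxy oxygen and its alkene. For the height of the saddle point, the forecaster thought that the ethoxy group and the methyl group should help somewhat, but it thought that the boat shape should cost extra energy over a chair.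

Now you need a convention for the energies: barriers are counted from the reactant at its lowest located minimum; unless something else is named they are given in electronic energy, in the gas phase, at ωB97M-V/def2-TZVP//B3LYP-D3(BJ)/def2-SVP. For the energy of the whole step, the calculation finds a reaction energy in electronic energy between the separate, relaxed molecules of the two sides at ωB97M-V/def2-TZVP//B3LYP-D3(BJ)/def2-SVP in the gas phase that comes to -16.5 kcal/mol. The blind forecast of -15.0 kcal/mol for the reaction energy in electronic energy between the separate, relaxed molecules of the two sides at ωB97M-V/def2-TZVP//B3LYP-D3(BJ)/def2-SVP in the gas phase was 1.5 kcal/mol too high, which counts as a hit. How high is the saddle point? The computed answer is a barrier in electronic energy above the reactant at its lowest located minimum at ωB97M-V/def2-TZVP//B3LYP-D3(BJ)/def2-SVP in the gas phase that comes to 36.1 kcal/mol. On that height, the blind forecast of 31.0 kcal/mol for the barrier in electronic energy above the reactant at its lowest located minimum at ωB97M-V/def2-TZVP//B3LYP-D3(BJ)/def2-SVP in the gas phase was 5.1 kcal/mol too low.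

Is that the only number you can quote for this saddle point? Keep the geometries and change the level: with the saddle point and the minima on both sides kept as optimised at B3LYP-D3(BJ)/def2-SVP, the barrier in electronic energy above the reactant at its lowest located minimum in the gas phase comes to 29.5 kcal/mol at B3LYP-D3(BJ)/def2-SVP, 36.5 kcal/mol at M06-2X/6-311+G(d,p), 33.3 kcal/mol at PBE0-D3(BJ)/def2-SVP, 36.7 kcal/mol at ωB97X-D/def2-SVP and 36.1 kcal/mol at ωB97M-V/def2-TZVP. Take the shifts one at a time: set against B3LYP-D3(BJ)/def2-SVP, PBE0-D3(BJ)/def2-SVP//B3LYP-D3(BJ)/def2-SVP raises the barrier, counted from the reactant at its lowest located minimum, by 3.8 kcal/mol, both in electronic energy in the gas phase. Next, set against B3LYP-D3(BJ)/def2-SVP, M06-2X/6-311+G(d,p)//B3LYP-D3(BJ)/def2-SVP raises the barrier, counted from the reactant at its lowest located minimum, by 7.0 kcal/mol, both in electronic energy in the gas phase. Finally, set against B3LYP-D3(BJ)/def2-SVP, ωB97X-D/def2-SVP//B3LYP-D3(BJ)/def2-SVP raises the barrier, counted from the reactant at its lowest located minimum, by 7.2 kcal/mol, both in electronic energy in the gas phase.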